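`COc1cccc([C:3]([C:6](C)=[CH2:2])=[N+:5]=[N-:8])c1`

The bonds to make and break lie among C2, C3, C6, N5 and N8, and the drawing shows them: `COc1cccc([C:3]([C:6](C)=[CH2:2])=[N+:5]=[N-:8])c1>>COc1cccc([C:3]2=[C:6](C)[CH2:2][N:8]=[N:5]2)c1`. As drawn, from left to right, this step is a 1,5-electrocyclisation of a vinyldiazo compound to a 3H-pyrazole. The reactant is built around C3, the diazo carbon. C3 holds the diazo unit, with N5 as the inner nitrogen at a formal plus charge and N8 as the outer nitrogen at a formal minus charge. C3 also bears a benzene ring with a methoxy group meta to C3, and it is joined to C6. C6 bears a methyl group and a double bond to C2, the methylene end of the alkene. C2 and N8 are the two ends of a chain of five atoms. C2-N8 forms and closes a five-membered ring. No bond breaks as drawn. C2-C6 and C3-N5 drop to single bonds, and C6-C3 rises to a double bond. In the product, C2 is a ring methylene bonded to N8, and the formal charges are gone.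

Counted from the reactant at its lowest located minimum: electronic energies, gas phase, geometries from B3LYP-D3(BJ)/def2-SVP throughout. This step's barrier is 24.0 kcal/mol at B3LYP-D3(BJ)/def2-SVP and 24.3 kcal/mol at B3LYP-D3(BJ)/def2-TZVP: it moves by +0.3 kcal/mol. Of its class 65 steps are computed alike: for them that move has a median of +0.1 kcal/mol, and eight of ten lie between -0.6 kcal/mol and +0.3 kcal/mol: this step lies at the upper edge of that span. In the median the class hardly moves, by +0.1 kcal/mol: what matters is the allowance; what carries over to a next step computed alike is the barrier at B3LYP-D3(BJ)/def2-SVP plus the class's median, with an allowance of 0.7 kcal/mol, as an estimate of the barrier at B3LYP-D3(BJ)/def2-TZVP: of the steps counted, eight of ten or more bear that out. Taken as it is, this step's barrier at B3LYP-D3(BJ)/def2-SVP misses the one at B3LYP-D3(BJ)/def2-TZVP by 0.3 kcal/mol; with the median added the sum reads 24.1 kcal/mol and misses by 0.2 kcal/mol: within the allowance. This step does not belong to the 65 steps counted.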